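Which bonds have to be made and broken in `C=CC[N+:5](=[CH2:7])[O-:9].C[C:1](C(F)(F)F)=[CH2:4]>>C=CC[N:5]1[CH2:7][C@:1](C)(C(F)(F)F)[CH2:4][O:9]1`? Two bonds have to be made, C7-C1 and O9-C4. C7-N5 drops to a single bond, and C1-C4 drops to a single bond. No bond breaks outright: every pair of atoms joined in the reactants stays joined in the product.

The step drawn here, read from left to right, is a 1,3-dipolar cycloaddition of a nitrone to an alkene.

What does the nitrone bring to the step? The nitrone `C=CC[N+:5](=[CH2:7])[O-:9]` offers three atoms in a row, C7, N5 and O9. C7 is a methylene end, doubly bonded to N5. N5 carries a formal positive charge, and O9, singly bonded to N5, carries a formal negative charge.

What sits on the nitrone's nitrogen? N5 bears an allyl group, attached through its methylene carbon. The terminal double bond of that group has no label and stands unchanged in the product. C7 carries two hydrogens and no other group.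

What does the alkene bring? The alkene `[CH2:4]=[C:1](C)C(F)(F)F` offers its two doubly bonded carbons, C1 and C4. C4 is a methylene end with two hydrogens. C1 has no hydrogen and bears two groups, a methyl group and a trifluoromethyl group.

Which end goes to which? C7 joins C1, the carbon with the two groups. O9 joins C4, the methylene end of the alkene.

What comes out? The product `C=CC[N:5]1[CH2:7][C@:1](C)(C(F)(F)F)[CH2:4][O:9]1` contains a five-membered ring that runs from N5 through C7, C1, C4 and O9 and back to N5. Nitrogen and oxygen stand side by side in that ring, and the drawn product carries no formal charges. N5 keeps its allyl group. C7 and C4 are now ring methylene groups. C1 is a stereocentre as drawn, bonded to C7, C4, the methyl group and the trifluoromethyl group.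

What shape does the step pass through? At the saddle point the reacting atoms form a ring of five atoms, and the transition state is endo. Endo and exo go by the alkene's methyl group here, and not by its trifluoromethyl group.

A bond's progress is the share made of its change in Wiberg bond order from end to end of the path; the energies, electronic, in the gas phase, at B3LYP-D3(BJ)/def2-SVP, count from the complex of the two partners.

14.8 kcal/mol up to the saddle point, -21.9 kcal/mol from end to end of the path.

At the saddle point C7-C1 measures 2.16 Å (bond order 0.40) and O9-C4 measures 2.04 Å (bond order 0.41).

41%: so far, on the mean, the two forming bonds have come at the saddle point; over 415 steps of the class, computed alike, the median is 39%, and the middle eight tenths run from 30% to 42%: this step lies at the upper edge of that span, within a point of its end.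

Of these steps the half with a reaction energy of -20.9 kcal/mol or under has its saddle points at a median of 37%, the other half at 41%: in this class the bonds have come less far at the saddle points of the more downhill steps; this step is of the more downhill half.

Three classes, computed alike and ordered by their median reaction energies, each with that median and, behind it, the median of how far the bonds have come at its saddle points: 78 steps of the kind a Diels-Alder reaction with an alkyne as the dienophile: -54.9 kcal/mol, 29%; this step's own class, 415 steps: -20.9 kcal/mol, 39%; 45 steps of the kind a loss of dihydrogen from a cyclohexa-1,4-diene to an arene: -3.4 kcal/mol, 47%.

Eight of ten or more of the steps of this step's class keep within 9 points of its median; allow for as much on a next step of the class; less far the more downhill that next step is.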